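In the aldehyde `C[C@@H](Br)[CH:9]=[O:3]`, the carbonyl carbon C9 carries a hydrogen and a neighbouring carbon that bears bromine and a methyl group. In the ylide `[CH:1]#[N+:2][CH2-:7]`, C1 carries one hydrogen, N2 bears the formal positive charge, and C7 is a methylene end with the formal negative charge. The step as drawn is `[CH:1]#[N+:2][CH2-:7].C[C@@H](Br)[CH:9]=[O:3]>>C[C@@H](Br)[C@@H:9]1[CH:1]=[N:2][CH2:7][O:3]1`. As drawn, from left to right, this step is a 1,3-dipolar cycloaddition of a nitrile ylide to a carbonyl group. The product `C[C@@H](Br)[C@@H:9]1[CH:1]=[N:2][CH2:7][O:3]1` is a neutral five-membered ring with one oxygen and one nitrogen. On the product side, C1-C9 is a new bond, and so is C7-O3. No bond is drawn as broken: C9-O3 drops to a single bond, and the ylide's carbon-nitrogen triple bond appears as a double bond in the ring. C7 is a methylene group between N2 and O3. C9 is drawn as a stereocentre in the product, with a hydrogen, O3, C1 and the bromine-bearing carbon as its four neighbours. Reaction energies are differences between the separate, relaxed molecules of the two sides; the comparison is of electronic energies in the gas phase; the geometries come from B3LYP-D3(BJ)/def2-SVP and stay the same at both levels. The reaction energy of this step is -56.6 kcal/mol at B3LYP-D3(BJ)/def2-SVP, -63.0 kcal/mol at ωB97M-V/def2-TZVP; the shift is -6.4 kcal/mol. Among the 51 steps counted for this class, the median shift is -6.0 kcal/mol, with eight of ten between -6.5 kcal/mol and -5.2 kcal/mol; this step, one of those counted, lies inside that span. Given a further step of the class, take 6.0 kcal/mol off its reaction energy at B3LYP-D3(BJ)/def2-SVP to estimate the one at ωB97M-V/def2-TZVP, usually to within 0.8 kcal/mol (how far the span above reaches from its median); that margin is on the change of level alone. This step by the rule: -56.6 kcal/mol less 6.0 kcal/mol comes to -62.6 kcal/mol, where ωB97M-V/def2-TZVP gives -63.0 kcal/mol; the difference, 0.4 kcal/mol, is inside the margin.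

How often such an estimate holds was counted on some computed cases of the class; for further cases it may hold less often.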